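Look at the two molecules as drawn before you think about any energy. The first is `[cH:7]1[cH:5][cH:2]o[cH:1]1`, a ring of five atoms in which the ring oxygen is bonded to both C1 and C2, with C7 next to C1 and C5 next to C2. The second is `[CH2:8]=[C:4](C)S(C)(=O)=O`: its double bond joins C4 and C8, C4 bears a methyl group and a methylsulfonyl group, and C8 is a plain methylene end. What has to happen to reach `C[C@@:4]1(S(C)(=O)=O)[CH2:8][C@H:2]2[CH:5]=[CH:7][C@@H:1]1O2`? C2-C8 forms and C1-C4 forms. C8-C4, C1-C7 and C2-C5 drop to single bonds, and C5-C7 rises to a double bond. The oxygen ends up as a bridge between C1 and C2, and C4 ends up with four carbon or sulfur neighbours. At the saddle point the reacting atoms form a ring of six atoms, and the arrangement is exo.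

What would you guess from that alone? The forecaster reasoned that the methylsulfonyl group pulls electrons from the alkene and should ease the approach of the five-membered ring. It also thought the methyl group on the same carbon would get in the way of the new bond there, and that this would cancel part of the help. For the reaction energy, the forecaster argued that the delocalisation of the five-membered ring is given up and that the oxygen bridge should cost something. It expected the two new single bonds to outweigh the lost double bonds all the same.

Now you need a convention before any number: the level is ωB97M-V/def2-TZVP//B3LYP-D3(BJ)/def2-SVP in the gas phase and the energies are given in electronic energy, unless something else is named; a barrier is counted from the separated molecules. With that fixed, the climb to the saddle point comes out as a barrier of 19.2 kcal/mol in electronic energy above the separated molecules at ωB97M-V/def2-TZVP//B3LYP-D3(BJ)/def2-SVP in the gas phase. On the height of that climb, the blind forecast of 23.5 kcal/mol for the barrier in electronic energy above the separated molecules at ωB97M-V/def2-TZVP//B3LYP-D3(BJ)/def2-SVP in the gas phase lies 4.3 kcal/mol over the calculated value. The other side of the step shows a reaction energy of -15.9 kcal/mol in electronic energy between the separate, relaxed molecules of the two sides at ωB97M-V/def2-TZVP//B3LYP-D3(BJ)/def2-SVP in the gas phase. The blind forecast of -11.0 kcal/mol for the reaction energy in electronic energy between the separate, relaxed molecules of the two sides at ωB97M-V/def2-TZVP//B3LYP-D3(BJ)/def2-SVP in the gas phase lies 4.9 kcal/mol over the calculated value.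

Is that the only value you can quote for this saddle point? Keep the geometries and change the level: the barrier in electronic energy above the separated molecules in the gas phase, always with the saddle point and the minima on both sides as optimised at B3LYP-D3(BJ)/def2-SVP, comes to 14.3 kcal/mol at B3LYP-D3(BJ)/def2-SVP, 14.8 kcal/mol at B3LYP-D3(BJ)/6-31G(d), 14.8 kcal/mol at M06-2X/6-31G(d), 19.9 kcal/mol at ωB97X-D/6-311+G(d,p) and 19.2 kcal/mol at ωB97M-V/def2-TZVP. Take the shifts one at a time. Set against B3LYP-D3(BJ)/def2-SVP, B3LYP-D3(BJ)/6-31G(d)//B3LYP-D3(BJ)/def2-SVP moves the barrier, counted from the separated molecules, by 0.4 kcal/mol, which counts as about the same, both in electronic energy in the gas phase. Changing the functional, set against B3LYP-D3(BJ)/def2-SVP, M06-2X/6-31G(d)//B3LYP-D3(BJ)/def2-SVP moves the barrier, counted from the separated molecules, by 0.5 kcal/mol, which counts as about the same, both in electronic energy in the gas phase. With the next one, set against B3LYP-D3(BJ)/def2-SVP, ωB97X-D/6-311+G(d,p)//B3LYP-D3(BJ)/def2-SVP raises the barrier, counted from the separated molecules, by 5.6 kcal/mol, both in electronic energy in the gas phase.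

What does a surrounding medium do? For the one model of toluene, going from the gas phase to a conductor-like polarizable continuum model of toluene at B3LYP-D3(BJ)/def2-SVP, in electronic energy, moves the barrier, counted from the separated molecules, by 0.2 kcal/mol, which counts as about the same. For the other, going from the gas phase to the SMD (solvation model based on density) continuum model of toluene at B3LYP-D3(BJ)/def2-SVP, in electronic energy, moves the barrier, counted from the separated molecules, by 0.1 kcal/mol, which counts as about the same. Turning to acetonitrile, going from the gas phase to a conductor-like polarizable continuum model of acetonitrile at B3LYP-D3(BJ)/def2-SVP, in electronic energy, moves the barrier, counted from the separated molecules, by 0.3 kcal/mol, which counts as about the same. Finally, going from the gas phase to the SMD (solvation model based on density) continuum model of acetonitrile at B3LYP-D3(BJ)/def2-SVP, in electronic energy, moves the barrier, counted from the separated molecules, by 0.0 kcal/mol, which counts as about the same.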